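The reactant `C/[CH:7]=[N:3]/[CH:6]=[N:9]/N` has a methyl group on C7 and an amino group on N9, and these are the two groups other than hydrogen at the atoms that react. C7 also bears one hydrogen, C6 bears one hydrogen and nothing else outside the chain, and N3 bears no substituent at all. The molecule is an open chain with two carbon-nitrogen double bonds, C7-N3 and C6-N9, joined through the single bond C6-N3, and the amino nitrogen hangs from N9 by a nitrogen-nitrogen single bond. The step as drawn is `C/[CH:7]=[N:3]/[CH:6]=[N:9]/N>>C[CH:7]1[N:9](N)[CH:6]=[N:3]1`. Its class: steps of two public data sets, computed anew, in which bonds between the same elements form, break and change their order in the same pattern.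

The atoms C7, N3, C6 and N9 stand in a row along the chain, and the two ends of that row are the atoms that must join. C7-N9 forms, and it is the one new bond between atoms that are apart in the reactant. C7-N3 drops to a single bond. C6-N9 drops to a single bond. C6-N3 rises to a double bond. No bond breaks, and the links of the original chain all remain. No hydrogen moves either: each stays on the atom that bears it in the reactant. Both species are neutral as drawn and are isomers, with nothing gained or lost in the step. The product `C[CH:7]1[N:9](N)[CH:6]=[N:3]1` is a four-membered ring, in which C7 now bears the methyl group and a hydrogen as a saturated carbon, and N9 bears the amino group beside its two ring carbons.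

Electronic energies in the gas phase, barriers from the minimum at the reactant end of the path; both levels on geometries from B3LYP-D3(BJ)/def2-SVP. This step's barrier reads 35.2 kcal/mol at B3LYP/def2-SVP and 34.9 kcal/mol at B3LYP-D3(BJ)/def2-SVP, a move by -0.3 kcal/mol. Over 33 steps of the class, computed alike, that change has a median of -0.2 kcal/mol; its middle eight tenths run from -0.5 kcal/mol to +0.1 kcal/mol: this step lies inside that span. A small median move, -0.2 kcal/mol: what counts on a next step of this class computed alike is the allowance, 0.3 kcal/mol around the barrier at B3LYP/def2-SVP with the median added: it held in eight of ten or more of these steps. For this step too the sum came within the allowance: 35.0 kcal/mol, 0.1 kcal/mol from its barrier at B3LYP-D3(BJ)/def2-SVP; without the median added the miss is 0.3 kcal/mol; this step is one of the 33 steps counted.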